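In `C[C:4]([CH:1]=[CH2:7])=[CH2:8].O=C[C:5](Cl)=[CH2:9]>>C[C:4]1=[CH:1][CH2:7][C@:5](Cl)(C=O)[CH2:9][CH2:8]1`, a methyl group sits on C4 and a single hydrogen on its neighbour C1; these are the two inner carbons of the diene, and its two ends, C7 and C8, are unsubstituted methylene carbons. This molecule is isoprene, an open-chain diene. Its partner is a chlorinated unsaturated aldehyde: C5 bears a chlorine atom and the formyl group, and C9, the carbon at the far end of its alkene unit, is a methylene end. Two bonds form between the molecules: C7-C5 forms at the chlorine-bearing carbon, and C8-C9 forms at the methylene end. C7-C1, C4-C8 and C5-C9 each drop to a single bond, and C1-C4 rises to a double bond. The product carries a new ring of six carbon atoms, with C5 now a saturated ring carbon bearing chlorine and formyl, and C4 directly across the ring from it at the new double bond. At the transition state the reacting atoms form a ring of six atoms, in the endo arrangement with formyl as the reference group, and the carbonyl group on C5 is s-cis.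

For this reaction's class there is a card (a summary in numbers, counted over reactions of one class), made from 42 reactions that we computed ourselves; as drawn, each is a Diels-Alder reaction; without exception they pair a 2-substituted open-chain diene with a 1,1-disubstituted alkene; the card takes, of each reaction, the path that puts the dienophile's carbonyl, cyano or nitro group endo (under the diene, towards its two inner carbons) and places the carbon that bears it 1,4 to the diene's substituted carbon on the new ring. The setting: electronic energy, ωB97M-V/def2-TZVP//B3LYP-D3(BJ)/def2-SVP, the gas phase; a barrier is measured from the separated molecules. The card's barriers: median 16.1 kcal/mol; eight in ten from 12.9 kcal/mol to 18.7 kcal/mol. On its own members, one left out at a time, the card's estimate errs by 1.8 kcal/mol on the mean and stays within two kcal/mol for 60% of them. For this reaction the estimate, the median of the other members, is 16.2 kcal/mol. Computed, this reaction's barrier comes to 14.6 kcal/mol. That lies inside the span of the card's middle eight tenths. The estimate is 1.6 kcal/mol too high; this miss is about as large as the card's mean error, 1.8 kcal/mol. At the saddle point, eight of ten of the card's reactions show C7-C5 at 2.52 Å to 2.87 Å; estimate 2.69 Å, calculation 2.78 Å; eight of ten of the card's reactions show C8-C9 at 1.97 Å to 2.08 Å; estimate 2.02 Å, calculation 2.00 Å. Of the two forming bonds, estimate and calculation have the same one as the longer: C7-C5.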